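The groups at the reacting atoms can be read straight off the drawn reaction: `C[Se@@:8](=[O:5])[CH2:4]/[CH:1]=[CH:2]/C1CCC1>>C[Se:8][O:5][C@@H:2](C1CCC1)[CH:1]=[CH2:4]`. As drawn, from left to right, this step is a [2,3]-sigmatropic rearrangement of an allylic sulfoxide or selenoxide (the Mislow-Evans type).

On the left stands `C[Se@@:8](=[O:5])[CH2:4]/[CH:1]=[CH:2]/C1CCC1`. Its selenium atom, Se8, has three groups bonded to it: a methyl group, the oxygen O5 through a double bond as drawn, and the methylene carbon C4. The selenium is drawn as a stereocentre. C4 carries two hydrogens and links the selenium to the alkene. Its neighbour C1 bears one hydrogen and is joined by the double bond to C2, which bears one hydrogen and a cyclobutyl group. The alkene is drawn trans, with C4 at one end and the cyclobutyl group at the other. That cyclobutyl group is a ring of four carbons, and none of its bonds changes. The methyl group on selenium also keeps its bond.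

Along the chain O5, Se8, C4, C1, C2, the oxygen and C2 stand at opposite ends. At the saddle point, these five atoms form a ring. The new bond is C2-O5, between the oxygen and the alkene carbon that bears the cyclobutyl group. C4-Se8 breaks, which parts the methylene carbon from the selenium. Se8-O5 drops to a single bond. C2-C1 drops to a single bond, and C1-C4 rises to a double bond.

What is new in `[CH2:4]=[CH:1][C@@H:2]([O:5][Se:8]C)C1CCC1` is a terminal alkene between C1 and C4, and a stereocentre at C2, which now bears hydrogen, the cyclobutyl group, O5 and C1. The selenium now holds the methyl group and O5 alone.

Both barriers count from the reactant at its lowest located minimum, at B3LYP-D3(BJ)/def2-SVP in the gas phase, with geometries and harmonic frequencies of that level; in this class one molecule passes through the saddle point. Added here is the change in zero-point energy, the energy that a molecule's vibrations keep even at absolute zero. 7.7 kcal/mol in electronic energy, 7.2 kcal/mol with zero-point energy: a correction of -0.5 kcal/mol. In the 114 reactions counted for this class the median correction is -0.7 kcal/mol, four in five from -1.0 kcal/mol to -0.5 kcal/mol. A margin of 0.3 kcal/mol around the electronic barrier less 0.7 kcal/mol took in at least four in five of these reactions: keep it for a further reaction. What the median correction gives here, 7.0 kcal/mol, misses the computed 7.2 kcal/mol by 0.2 kcal/mol: inside the margin.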